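The bonds to be made in `[N-:2]=[N+:5]=[O:4].C[C:6]#[C:3]C1CCCC1>>C[c:6]1[n:2][n:5][o:4][c:3]1C1CCCC1` are O4-C3 and N2-C6, and those to be given up are the multiple bonds O4-N5 and C3-C6. The step drawn here, read from left to right, is a 1,3-dipolar cycloaddition of nitrous oxide to an alkyne. The left side holds two molecules. Nitrous oxide `[N-:2]=[N+:5]=[O:4]` is a chain of three atoms, N2, N5 and O4, drawn with two double bonds, a negative formal charge on N2 and a positive formal charge on N5. The alkyne `C[C:6]#[C:3]C1CCCC1` carries a substituent at each end of its triple bond: C6 bears a methyl group, and C3 bears a cyclopentyl group, a saturated ring of five carbons attached through one of its ring carbons. The right side holds one neutral molecule, the oxadiazole `C[c:6]1[n:2][n:5][o:4][c:3]1C1CCCC1`. Its ring has five atoms, in the sequence C6, N2, N5, O4, C3. The oxygen end of the chain, O4, is now attached to the cyclopentyl-bearing carbon, and the nitrogen end, N2, to the methyl-bearing carbon. O4-N5 drops to a single bond. C3 and C6, triple-bonded on the left, remain neighbours in the ring, and both formal charges are gone. By reaction energy is meant the difference between the separate, relaxed molecules of the two sides; one set of geometries, optimised at B3LYP-D3(BJ)/def2-SVP, serves both levels; all energies are electronic energies in the gas phase. From B3LYP-D3(BJ)/def2-SVP to B3LYP-D3(BJ)/def2-TZVP this step's reaction energy goes from -45.5 kcal/mol to -39.8 kcal/mol; the shift is +5.7 kcal/mol. Among the 119 steps counted for this class, the median shift is +5.8 kcal/mol, with eight of ten between +5.3 kcal/mol and +6.3 kcal/mol; among those counted, this step lies inside that span. Given a further step of the class, the reaction energy at B3LYP-D3(BJ)/def2-TZVP is estimated as the one at B3LYP-D3(BJ)/def2-SVP plus 5.8 kcal/mol, usually to within 0.5 kcal/mol (how far that span reaches from its median); what the margin covers is the shift's spread among the counted steps, not the error of either level. On this step: -45.5 kcal/mol plus 5.8 kcal/mol gives -39.7 kcal/mol, where B3LYP-D3(BJ)/def2-TZVP gives -39.8 kcal/mol; the two values lie 0.1 kcal/mol apart, inside the margin; without the median shift the two values lie 5.7 kcal/mol apart.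

How often such an estimate holds was counted on some computed cases of the class; for further cases it may hold less often.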